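Picture the forecaster looking at the reactant `C=[CH:5][CH2:7][C:2]([NH2:1])=[O:3]` and at the two products, `C=C=O` and `C=CN`. The forecaster thought at once of an amino group that would shift from the carbonyl carbon to the internal alkene carbon while the ketene is given off.

What do the drawn structures themselves tell you? In the reactant N1 is bonded to C2, C2 carries O3 and is bonded to C7, and C7 is bonded to C5. In the products N1 sits on C5. So C2-N1 breaks, C7-C5 breaks, and N1-C5 forms. C7-C2 rises to a double bond. The four atoms N1, C2, C7 and C5 make up a ring of four at the saddle point.

How did the reasoning go on from there? The forecaster judged that a four-centre shift of this kind would be awkward in geometry and disfavoured electronically. It reasoned that nothing in the reactant would be prepared for the change. The forecaster held that the nitrogen should be gripped by its conjugation with the carbonyl group, and that the neighbouring alkene would give C7-C5 only weak allylic help, mistaking this vinylic bond for an allylic one. The forecaster also thought that the products would be much less stable than the reactant, so it expected a very high barrier. From that same energy argument it expected a late transition state, with both breaking bonds already stretched long. The amide bond was thought to resist stretching more than C7-C5, so C7-C5 was expected to be the longer of the two.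

Now set the saddle point beside that. Where do the three bonds of the ring stand? The calculation gives 1.64 Å for N1-C5 and 1.87 Å for C7-C5 and 1.57 Å for C2-N1 at the transition state. To judge how far each bond has changed you need bond orders, and a word on what they are: the bond orders are of Wiberg's kind, in the IAO basis and the charges are IAO charges, at B3LYP-D3(BJ)/def2-SVP on the data set's geometries. For the two breaking bonds the calculation finds that the bond order of C2-N1 at the transition state, 0.77, is larger than that of C7-C5, 0.61. The new bond shows a bond order of 0.72 for N1-C5 at the transition state. On how far each has come: N1-C5 has made 61% of its change in bond order, C7-C5 has made 41% of its change in bond order, and C2-N1 has made 37% of its change in bond order. For the ring as a whole, on average the three forming and breaking bonds stand at 46% of their change in bond order.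

How high is the saddle point? Before any energy, the convention: the level is B3LYP-D3/TZVP in the gas phase and the energies are given in electronic energy, unless something else is named; a barrier is counted from the reactant as the data set optimised it on its own. The energies are the RGD1 data set's own, at B3LYP-D3/TZVP; the set assigned the saddle point to this reaction with a trained classifier and reports no path followed from it at a DFT level; bond orders and charges are ours, at B3LYP-D3(BJ)/def2-SVP on the data set's geometries. The calculation gives a 92.5 kcal/mol barrier in electronic energy at B3LYP-D3/TZVP in the gas phase (above the reactant as the data set optimised it on its own). For the two sides it gives a reaction energy of 37.6 kcal/mol in electronic energy at B3LYP-D3/TZVP in the gas phase (between the molecules of the two sides, each as the data set optimised it on its own). For the back reaction, ketene plus enamine, it gives a reverse barrier of 54.9 kcal/mol in electronic energy at B3LYP-D3/TZVP in the gas phase (above the separate products, each as the data set optimised it on its own).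

You can now go through the guesses one at a time. On the height: the blind forecast of 78.0 kcal/mol for the barrier in electronic energy at B3LYP-D3/TZVP in the gas phase (above the reactant as the data set optimised it on its own) came out 14.5 kcal/mol too low. On the look of the saddle point: the blind forecast that the transition state would be late does not hold: the transition state is central. On the carbon-carbon bond of the ring: the blind forecast of 2.20 Å for C7-C5 at the transition state came out 0.33 Å too long. On the amide bond: the forecast of 2.05 Å for C2-N1 came out 0.48 Å too long.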